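`c1ccc(O[C:4]([CH:8]=[C:3]=[O:9])=[O:1])cc1.C[C:10]#[CH:6]>>C[c:10]1[c:3](=[O:9])[cH:8][c:4](Oc2ccccc2)[o:1][cH:6]1`

`c1cc([C:4]([CH:8]=[C:3]=[O:9])=[O:1])ccn1.C[C:10]#[CH:6]>>C[c:10]1[c:3](=[O:9])[cH:8][c:4](-c2ccncc2)[o:1][cH:6]1`

The two reactions drawn here belong to one class: read from left to right, each is a [4+2] cycloaddition of an alpha-oxoketene with an alkyne to a 4H-pyran-4-one.

One change between the two structures: the group on C4. The phenoxy member has a phenoxy group there, bonded through its oxygen, and the 4-pyridyl member has a pyridine ring, bonded through the ring carbon opposite the ring nitrogen. C4 is therefore an ester carbonyl carbon in the phenoxy member and a ketone carbonyl carbon in the 4-pyridyl member. Everything else is shared.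

Reading the alpha-oxoketene along its chain: carbonyl oxygen O1, then C4, then C8 with its hydrogen, then the ketene carbon C3, which carries O9. The partner is the same terminal alkyne in both reactions: C6 carries a hydrogen and C10 a methyl group.

Two bonds form: O1-C6 and C3-C10. As drawn, no atoms come apart. O1-C4 drops to a single bond. C8-C3 drops to a single bond. C6-C10 drops to a double bond. C4-C8 rises to a double bond.

C4 takes part in neither new bond, but it stands directly next to O1, which does. The changed group therefore sits on a neighbour of a bond-forming atom.

Each product is a six-membered ring with one ring oxygen. In it, C3 carries O9 as the ring ketone, C10 carries the methyl group, and C4 carries the phenoxy or 4-pyridyl group beside O1.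

The zero of both barriers is the separated molecules; which barrier is the lower is said only for gaps over 1.0 kcal/mol; both media use one set of geometries, optimised in the gas phase; the numbers compared are electronic energies at B3LYP-D3(BJ)/def2-SVP. The phenoxy member comes to a barrier of 18.5 kcal/mol in the gas phase, the 4-pyridyl member to one of 16.0 kcal/mol; between the two lies a gap of 2.5 kcal/mol, the 4-pyridyl member being the lower. In a conductor-like polarizable continuum model of toluene, the phenoxy member has a barrier of 20.0 kcal/mol and the 4-pyridyl member one of 17.7 kcal/mol: the two lie 2.3 kcal/mol apart, and the 4-pyridyl member has the lower barrier. The phenoxy member's barrier moves by +1.5 kcal/mol from the gas phase to the conductor-like model of toluene, the 4-pyridyl member's by +1.7 kcal/mol; the gap between the two, counted as the 4-pyridyl member's barrier less the phenoxy member's, changes from -2.5 kcal/mol to -2.3 kcal/mol, by 0.2 kcal/mol. Over 299 counted pairs, made of 216 reactions of this class, the same change of medium moves a barrier by 1.4 kcal/mol in the median and a pair's gap by 0.2 kcal/mol, sizes without sign; eight of ten gaps move by 0.4 kcal/mol or less; the order that is called in the gas phase, in 196 pairs, stands in the conductor-like model of toluene in 181, is turned round in none and is too close to call in 15; this pair is among those counted. Where a further pair of the class comes in, what the gap is in the gas phase serves as the estimate in the conductor-like model of toluene, and eight of ten stay within 0.4 kcal/mol of that; a barrier by itself moves by 1.4 kcal/mol in the median, at least twice as far as a gap (0.2 kcal/mol); how true the continuum model is lies outside these numbers. This pair's own move of the gap, 0.2 kcal/mol, lies within the 0.4 kcal/mol that covers eight cases of ten; and the order stands: the lower barrier is the 4-pyridyl member's in the gas phase and in the conductor-like model of toluene.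

How often such an estimate holds was counted on some computed cases of the class; for further cases it may hold less often.

With the geometries unchanged, a better level, ωB97M-V/def2-TZVP, gives gas-phase barriers of 26.6 kcal/mol for the phenoxy member and 24.2 kcal/mol for the 4-pyridyl member.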